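`C[C:8](O)=[C:2](C)C.N[CH:9]=[O:3]`

Start with the groups you can read off the drawing: C8 carries a hydroxyl group and a methyl group, C2, at the other end of its double bond, carries two methyl groups, and C9, doubly bonded to O3, carries an amino group and a hydrogen: `C[C:8](O)=[C:2](C)C.N[CH:9]=[O:3]>>C[C:8]1(O)[CH:9](N)[O:3][C:2]1(C)C`. This step is classed by the bonds that change in it: a carbon-carbon bond forms, a carbon-oxygen bond forms, a carbon-carbon double bond becomes a single bond and a carbon-oxygen double bond becomes a single bond; the other members are steps that start from two molecules, taken from a public data set and computed anew, that share this pattern. For the class it counts which bonds change and which of them share an atom, nothing else in the molecules; no member has more than 10 non-hydrogen atoms. What are the two molecules, then? The one holding C8 and C2 is an enol with five carbons, and every position on its double bond bears something other than hydrogen. The one holding C9 and O3 is formamide, the amide of formic acid, with one carbonyl group as its reacting site. Which bonds change, and between which atoms? The enol carbon C8 bonds to the carbonyl carbon C9: C8-C9 forms. The other enol carbon, C2, bonds to the carbonyl oxygen: C2-O3 forms. C8-C2 drops to a single bond, and C9-O3 drops to a single bond. What is new in the product? You get a four-membered ring, an oxetane, with O3 as its one oxygen. The hydroxyl group now stands on a ring carbon bonded to the carbon bearing the amino group, and C2 with its two methyl groups is bonded to the ring oxygen. No carbon-carbon or carbon-oxygen double bond is left in the molecule. Gas phase, electronic energies, barriers from the separated molecules; the geometries come from B3LYP-D3(BJ)/def2-SVP. From B3LYP/def2-SVP to B3LYP-D3(BJ)/def2-SVP this step's barrier goes from 60.0 kcal/mol to 53.1 kcal/mol: by -6.9 kcal/mol. For that change the class's median is -5.7 kcal/mol over 193 steps computed alike; eight of ten lie between -7.1 kcal/mol and -4.8 kcal/mol; this step lies inside that span. For a next step computed alike expect the barrier at B3LYP-D3(BJ)/def2-SVP within 1.4 kcal/mol of its barrier at B3LYP/def2-SVP plus the class's median: of the steps counted, eight of ten or more bear that out. If nothing is added, this step's barrier at B3LYP/def2-SVP is 6.9 kcal/mol off the one at B3LYP-D3(BJ)/def2-SVP; the class's median added gives a sum of 54.3 kcal/mol, 1.2 kcal/mol away: within the allowance. This step belongs to the 193 steps counted.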